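What sits on or next to the reacting atoms in `Br[C:6]#[N+:9][O-:3].CC(=O)C1=CC(=O)[CH:7]=[CH:1]C1=O>>CC(=O)C1=CC(=O)[C@@H:7]2[O:3][N:9]=[C:6](Br)[C@@H:1]2C1=O`? In `Br[C:6]#[N+:9][O-:3]`, a bromine atom is the one substituent on C6, and the chain runs from C6 through N9 to O3. N9 carries a formal positive charge and O3 a formal negative charge. In `CC(=O)C1=CC(=O)[CH:7]=[CH:1]C1=O`, C1 and C7 are the two ends of a double bond in a six-membered carbon ring, and each bears one hydrogen. Each is also bonded to a ring ketone carbon. The ring holds two such ketone groups, and an acetyl group stands on a further ring carbon, two bonds from C1 and three bonds from C7. That carbon is doubly bonded to the remaining ring carbon, and neither of the two reacts.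

As drawn, from left to right, this step is a 1,3-dipolar cycloaddition of a nitrile oxide to an alkene.

Which atoms of the two molecules meet? Two bonds form: C6-C1 joins the bromine-bearing carbon to the ring carbon two bonds from the acetyl-bearing carbon, and O3-C7 joins the oxygen to the other end of the ring double bond.

What becomes of the bonds already drawn? C1-C7 drops to a single bond. C6-N9, drawn triple in `[O-:3][N+:9]#[C:6]Br`, is drawn double in the product, and the formal charges on N9 and O3 are gone.

What is new in `CC(=O)C1=CC(=O)[C@@H:7]2[O:3][N:9]=[C:6](Br)[C@@H:1]2C1=O`? A five-membered ring of O3, N9, C6, C1 and C7 now shares C1-C7 with the six-membered ring. C6 still bears its bromine, and C1 and C7 each still bear a hydrogen.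

Geometries from B3LYP-D3(BJ)/def2-SVP; on them electronic energies in the gas phase, barriers from the complex of the two partners. The two molecules first bind to a complex that lies 8.6 kcal/mol below them at B3LYP-D3(BJ)/def2-SVP; from the separated molecules the saddle point stands at 1.9 kcal/mol: the barriers here count from the complex, where the climb starts. Keep basis-set superposition in mind: with a double-zeta basis, partners that sit close use each other's basis functions, so the complex and the saddle point both come out a few kcal/mol too low relative to the separated molecules.

From B3LYP-D3(BJ)/def2-SVP to ωB97M-V/def2-TZVP this step's barrier goes from 10.5 kcal/mol to 12.9 kcal/mol: by +2.4 kcal/mol. The 1,474 steps of its class computed alike show +2.7 kcal/mol in the median for that change, eight of ten between +1.7 kcal/mol and +3.5 kcal/mol: this step lies inside that span. What to allow for on a next step of this class computed alike: 1.0 kcal/mol around the barrier at B3LYP-D3(BJ)/def2-SVP with the class's median added, as in eight of ten or more of these steps. On this step itself 10.5 kcal/mol with the median added gives 13.2 kcal/mol, 0.3 kcal/mol from the 12.9 kcal/mol at ωB97M-V/def2-TZVP: within that allowance; with nothing added the two barriers lie 2.4 kcal/mol apart; this step is itself among the 1,474 steps counted.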